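In `C[Se@@:7](=[O:1])[CH2:3]/[CH:2]=[CH:9]/c1ccccc1>>C[Se:7][O:1][C@@H:9](c1ccccc1)[CH:2]=[CH2:3]`, C9-O1 forms. In the same step, C3-Se7 breaks. As drawn, from left to right, this step is a [2,3]-sigmatropic rearrangement of an allylic sulfoxide or selenoxide (the Mislow-Evans type).

The reactant has three groups on Se7: a methyl group, the oxygen O1 drawn with a double bond, and the methylene carbon C3. As drawn, Se7 is a stereocentre. From C3 the chain continues to C2, and C2 is joined by a double bond to C9, which bears a phenyl group and one hydrogen. C3 and the phenyl group stand trans across that double bond. O1 and C9 are the two ends of the five-atom chain O1, Se7, C3, C2, C9, and they share no bond in the reactant.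

Three further bonds change in the same step. C9-C2 drops to a single bond, C2-C3 rises to a double bond, and Se7-O1 drops to a single bond. The phenyl ring and the methyl group are bystanders as drawn: none of their bonds stands among those that change. At the saddle point, the reacting atoms O1, Se7, C3, C2 and C9 form a ring of five atoms.

The product is open-chain. Its new features are a terminal vinyl group, in which C3 is a methylene end doubly bonded to C2, and an oxygen bridge from C9 to selenium. C9 now bears O1, the phenyl group, C2 and one hydrogen, and it is the stereocentre of the product as drawn. Se7 now bears the methyl group and singly bonded O1.

B3LYP-D3(BJ)/def2-SVP, gas phase, for energies, geometries and harmonic frequencies alike; in this class one molecule passes through the saddle point, and both barriers count from the reactant at its lowest located minimum. Added here is the change in zero-point energy, the energy that a molecule's vibrations keep even at absolute zero. The barrier goes from 8.3 kcal/mol in electronic energy to 7.7 kcal/mol with zero-point energy: by -0.6 kcal/mol. Four in five of 114 counted reactions of the class show a correction from -1.0 kcal/mol to -0.5 kcal/mol, median -0.7 kcal/mol. Among these reactions a correction of -0.7 kcal/mol brought the electronic barrier to the one with zero-point energy, within a margin of 0.3 kcal/mol, in at least four cases in five. Here: 8.3 kcal/mol less 0.7 kcal/mol leaves 7.6 kcal/mol, against 7.7 kcal/mol computed: 0.1 kcal/mol apart, inside the margin. B3LYP-D3(BJ)/def2-SVP puts this step's electronic barrier too low: on the same geometries ωB97M-V/def2-TZVP gives 16.3 kcal/mol.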